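`C/[N:7]=[C:1](\c1cc(F)cc(F)c1)[O:2][C:4](C)=O`

The bonds N7-C4 and O2-C4, one to be made and one to be broken, belong to this reaction: `C/[N:7]=[C:1](\c1cc(F)cc(F)c1)[O:2][C:4](C)=O>>C[N:7]([C:1](c1cc(F)cc(F)c1)=[O:2])[C:4](C)=O`. As drawn, from left to right, this step is a Mumm rearrangement. The reactant is an open-chain molecule whose only ring is its aryl ring. C1 carries that ring, a phenyl ring with a fluorine atom at each of its two meta positions, and C1 is joined to N7 by a double bond and to O2 by a single bond. N7 bears a methyl group and has no other substituent. O2 links C1 to C4, the carbonyl carbon of an acetyl group, and so has two single bonds to carbon. C4 bears a methyl group and a carbonyl oxygen atom; this oxygen is unlabelled and keeps its double bond to C4 on both sides of the arrow. The double bond C1-N7 is drawn with a defined configuration: the methyl group on N7 stands on the same side as the aryl ring, and O2 stands on the opposite side. The atoms N7, C1, O2 and C4 form a chain, and its two ends are the atoms to be joined. In this one step the new bond N7-C4 forms and O2-C4 breaks, while C1-O2 rises to a double bond and C1-N7 drops to a single bond. The product is an open-chain imide: N7 now bears the methyl group, C1 and C4, and C1 and C4 are each carbonyl carbons. The geometries come from B3LYP-D3(BJ)/def2-SVP; the barriers, electronic energies in the gas phase, count from the reactant at its lowest located minimum. The barrier of this step: 17.6 kcal/mol at B3LYP-D3(BJ)/def2-SVP; 18.1 kcal/mol at B3LYP-D3(BJ)/def2-TZVP; the move, +0.5 kcal/mol. Its class, 110 steps computed alike, has a median of -0.1 kcal/mol for that change, with eight of ten from -0.6 kcal/mol to +0.5 kcal/mol: this step lies at the upper edge of that span. Between B3LYP-D3(BJ)/def2-SVP and B3LYP-D3(BJ)/def2-TZVP the class's median move is small, -0.1 kcal/mol: on a next step of this class computed alike it is the allowance that counts: 0.6 kcal/mol around the barrier at B3LYP-D3(BJ)/def2-SVP with the median added, as in eight of ten or more of these steps. This step's own sum, 17.5 kcal/mol, misses its barrier at B3LYP-D3(BJ)/def2-TZVP by 0.6 kcal/mol: within the allowance; without the median added the miss is 0.5 kcal/mol; this step is itself among the 110 steps counted.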